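In `C[CH2:5][N:7]1[CH2:2][C@H:9]1CO>>C[CH2:5][CH2:2]/[N:7]=[CH:9]/CO`, C5-C2 forms. C2-C9 breaks, and C5-N7 breaks. A class here gathers steps in which the same bonds change; in this step a carbon-carbon bond forms, a carbon-carbon bond breaks, a carbon-nitrogen bond breaks and a carbon-nitrogen single bond becomes a double bond; its fellow members are steps that start from one molecule, from two public data sets, recomputed here. The sorting looks at the changing bonds and at which of them share an atom, at nothing beyond in the molecule; the members hold up to 10 non-hydrogen atoms.

What does the reactant hold? It is an aziridine, a three-membered ring of N7, C2 and C9. N7 carries an ethyl group through its methylene carbon C5, whose other neighbour is a methyl group. C2 is the ring methylene. C9 bears one hydrogen and a hydroxymethyl group, and it is a stereocentre as drawn.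

Where does the ethyl group end up? It leaves N7 and lands on C2, which gives up its bond to C9 in exchange.

What is new in the product, `C[CH2:5][CH2:2]/[N:7]=[CH:9]/CO`? It is an open-chain imine: N7-C9 rises to a double bond. N7 now bears a propyl group, with C2 as the methylene on nitrogen and C5 as the next carbon along the chain. C9 is the imine carbon, with its hydrogen and hydroxymethyl group, and it is a stereocentre no longer.

What size is the ring at the saddle point? The reacting atoms C5, C2, C9 and N7 form a ring of four atoms there.

The geometries come from B3LYP-D3(BJ)/def2-SVP; the barriers, electronic energies in the gas phase, count from the minimum at the reactant end of the path. This step's barrier is 91.0 kcal/mol at M06-2X/def2-TZVP and 89.7 kcal/mol at ωB97M-V/def2-TZVP: it moves by -1.3 kcal/mol. The 162 steps of its class computed alike show -0.3 kcal/mol in the median for that change, eight of ten between -1.4 kcal/mol and +1.0 kcal/mol: this step lies inside that span. A small median move, -0.3 kcal/mol: the allowance is what to mind; take the barrier at M06-2X/def2-TZVP of a next step computed alike and add the median of its class; the barrier at ωB97M-V/def2-TZVP should lie within 1.3 kcal/mol of that: eight of ten or more of the counted steps lay inside. This step's own barriers, 91.0 kcal/mol at M06-2X/def2-TZVP and 89.7 kcal/mol at ωB97M-V/def2-TZVP, differ by 1.3 kcal/mol; with the median added the sum reads 90.7 kcal/mol and misses by 1.0 kcal/mol: within the allowance. The 162 steps counted include this step.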